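`C[C:8](=O)[C:1](=[O:7])/[C:5](C)=[CH:6]\[NH2:9]`

Next to the reacting atoms stand two adjacent carbonyl groups and an enamine: the acetyl carbon C8 is bonded to the carbonyl carbon C1, which is double-bonded to O7; C1 is bonded to the alkene carbon C5, which bears a methyl group; and the other alkene carbon C6 bears one hydrogen and the amino nitrogen N9: `C[C:8](=O)[C:1](=[O:7])/[C:5](C)=[CH:6]\[NH2:9]>>C[C:8](=O)[CH:6]([C:5](C)=[C:1]=[O:7])[NH2:9]`. The steps classed with this one are steps that start from one molecule, taken from two public data sets and computed anew; they share one pattern of bonds with it: a carbon-carbon bond forms, a carbon-carbon bond breaks, a carbon-carbon single bond becomes a double bond and a carbon-carbon double bond becomes a single bond. For the class it counts which bonds change and which of them share an atom, nothing else in the molecule; no member has more than 10 non-hydrogen atoms. The acetyl group, C8 with its methyl group and its oxygen, is the unit that changes its point of attachment. C1-C8 breaks, and C8-C6 forms at the alkene carbon that bears N9. C5-C6 drops to a single bond, and C1-C5 rises to a double bond. At the saddle point C8, C1, C5 and C6 form a four-membered ring, with O7 and N9 outside it. The product is a ketene: C1 has lost its acetyl substituent and is bonded only to C5 and O7, each by a double bond. C6 is now a saturated carbon with four different substituents: the acetyl group, the amino group, a hydrogen and the ketene carbon C5. Both barriers count from the minimum at the reactant end of the path, at B3LYP-D3(BJ)/def2-SVP, with geometries and harmonic frequencies of that level, as an ideal gas at 298.15 K and 1 atm; in this class one molecule passes through the saddle point. To the electronic barrier are added the changes in zero-point energy and thermal enthalpy and the entropy term, which is minus the temperature times the change in entropy. This step's barrier goes from 82.8 kcal/mol in electronic energy to 80.5 kcal/mol in free energy: by -2.3 kcal/mol. Among 812 steps of this class the correction runs from -3.8 kcal/mol to -0.1 kcal/mol in four cases of five, with -2.1 kcal/mol as its median; the step told here lies inside that range. The rule to carry over: electronic barrier less 2.1 kcal/mol gives the barrier in free energy, within 2.0 kcal/mol for at least four in five counted steps. Checked on this step itself: 80.7 kcal/mol from the rule, 80.5 kcal/mol from the calculation, a distance of 0.2 kcal/mol, inside the margin.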